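The bonds to be made and broken, by their atom labels, come straight off the drawing: `[CH2:3]=[O+:2][O-:1].CC(=O)/[CH:8]=[CH:7]/Cl>>CC(=O)[C@H:8]1[O:1][O:2][CH2:3][C@@H:7]1Cl`. The step drawn here, read from left to right, is a 1,3-dipolar cycloaddition of a carbonyl oxide to an alkene. On the left, the carbonyl oxide is a chain of three atoms: C3 is a methylene end, double-bonded to O2, which carries the formal plus charge, and O1 at the other end carries the formal minus charge. The alkene partner has an acetyl group on C8 and a chlorine on C7, drawn trans to each other, with one hydrogen on each of these two carbons. On the right stands a single neutral molecule with a five-membered ring. C3-C7 is a new bond, and O1-C8 is a new bond. C3-O2 drops to a single bond, and C7-C8 drops to a single bond. The two oxygens stand next to each other in the ring as a peroxide link. C7 and C8 are stereocentres as drawn in the product. Only the level of the energy changes: the geometries are those of B3LYP-D3(BJ)/def2-SVP; a reaction energy is the difference between the separate, relaxed molecules of the two sides; the energies are electronic, in the gas phase. For this step the calculation gives a reaction energy of -60.1 kcal/mol at B3LYP/def2-SVP and of -65.4 kcal/mol at B3LYP-D3(BJ)/def2-SVP; that is a shift of -5.3 kcal/mol. Over 241 counted steps of this class, shifts run from -6.5 kcal/mol to -4.5 kcal/mol in eight cases of ten, with a median of -5.2 kcal/mol; this step, one of those counted, lies inside that span. As to a further step of the class, the class's rule gives its reaction energy at B3LYP-D3(BJ)/def2-SVP as the one at B3LYP/def2-SVP less 5.2 kcal/mol; the margin is 1.3 kcal/mol, that span's farthest reach from its median; such a margin covers the move from one level to the other and says nothing of the error left at the second. For this step the rule yields -60.1 kcal/mol less 5.2 kcal/mol, that is -65.3 kcal/mol, where B3LYP-D3(BJ)/def2-SVP gives -65.4 kcal/mol; the difference, 0.1 kcal/mol, is inside the margin.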